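Which bonds have to be made and broken in `c1cc([N+:10](=[CH2:9])[CH-:5]/[CH:3]=[CH:1]\[CH3:8])ccn1>>c1cc([N:10]([CH3:9])/[CH:5]=[CH:3]\[CH:1]=[CH2:8])ccn1`, and what does the calculation say of this step?

H8-C9 has to be made and H8-C8 has to be broken, with the one hydrogen H8 changing carbon. The step drawn here, read from left to right, is a [1,6] shift of hydrogen from a methyl group, cis to the dipole on the far carbon of the vinyl group, to the methylene end of a vinyl azomethine ylide, giving an N-methyl-1-aminodiene.

Start with the reactant, `[CH2:9]=[N+:10]([CH-:5]/[CH:3]=[CH:1]\[CH3:8])c1ccncc1`. It is drawn with two formal charges, plus on N10 and minus on C5, and it carries a pyridine ring on N10, attached at the carbon para to the ring nitrogen. C9 is the methylene end of the ylide, with two hydrogens and a double bond to N10. C8 is the methyl group, with three hydrogens, and H8 is one of them.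

Now the product, `[CH2:8]=[CH:1]/[CH:3]=[CH:5]\[N:10]([CH3:9])c1ccncc1`. It is drawn with no formal charge on any atom. C9 has three hydrogens and is the methyl group on N10, while C8 has two and is the terminal methylene of the diene.

The drawn bonds between those ends change as well. C8-C1 rises to a double bond and C1-C3 drops to a single bond. C3-C5 rises to a double bond and N10-C9 drops to a single bond. On the C3-C5 double bond, N10 and C1 are drawn cis.

Each reaction energy is the difference between the reactant and the product, each at its lowest located minimum: what the product side has, less what the reactant side has; throughout this class one molecule becomes another; the level is B3LYP-D3(BJ)/def2-SVP in the gas phase, for geometries and harmonic frequencies too; 298.15 K, every species an ideal gas at 1 atm; the entropy term means minus the temperature times the entropy of the product side less that of the reactant side, so lost entropy shows as a plus. This step's reaction energy: -28.4 kcal/mol in electronic energy, -26.6 kcal/mol in free energy; the correction is +1.8 kcal/mol. As many molecules come out as went in, so free motion is neither won nor lost to speak of: the entropy term alone comes to +0.6 kcal/mol; the remaining +1.2 kcal/mol of the correction comes from zero-point energy and thermal enthalpy. Taking every class together, over 17,607 computed steps in which one molecule becomes another, none larger than 26 non-hydrogen atoms, +0.1 kcal/mol is the median correction, and from -1.6 kcal/mol to +3.1 kcal/mol lie four in five; for any such step of a class not counted here the rule by the count of molecules lets the electronic reaction energy stand as the estimate; margin 3.0 kcal/mol. Taken by itself, this class has 127 counted steps with a median correction of +1.4 kcal/mol, and +0.3 kcal/mol to +2.5 kcal/mol holds four in five; this step's own correction lies inside that range. On a further step of the class the estimate of the reaction energy in free energy is its electronic reaction energy plus 1.4 kcal/mol, with a margin of 1.1 kcal/mol, the greatest distance from the median inside that range; at least four in five of the counted steps lie within it; a margin here is on the correction alone, not on the reaction energy's own accuracy; the class's margin, 1.1 kcal/mol, is more than half of its median correction's 1.4 kcal/mol: the class's rule tells the sign of the correction rather than its size. On this step the rule by the count of molecules adds nothing: -28.4 kcal/mol against -26.6 kcal/mol computed, 1.8 kcal/mol apart, inside the count's margin of 3.0 kcal/mol. The class's rule on this step: -28.4 kcal/mol plus 1.4 kcal/mol gives -27.0 kcal/mol, which lies 0.4 kcal/mol from the computed -26.6 kcal/mol, inside the class's margin of 1.1 kcal/mol; here the class's rule comes nearer.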